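`COC(=O)[CH:8]=[N+:9]=[N-:2].CC[CH:5]=[S:7]`

Five atoms make up the ring in which the bonds change: C8, N9 and N2 from the diazo compound, S7 and C5 from the thiocarbonyl group. Trust the drawing only as far as it goes, and begin with it: `COC(=O)[CH:8]=[N+:9]=[N-:2].CC[CH:5]=[S:7]>>CC[C@@H:5]1[N:2]=[N:9][C@H:8](C(=O)OC)[S:7]1`. The step drawn here, read from left to right, is a 1,3-dipolar cycloaddition of a diazo compound to a thiocarbonyl group.

Take the partners one at a time. In `COC(=O)[CH:8]=[N+:9]=[N-:2]` C8 carries a hydrogen and the ester group, N9 carries the formal positive charge and N2, at the terminus, the formal negative charge. In `CC[CH:5]=[S:7]` C5 carries a hydrogen and an ethyl group and is doubly bonded to S7. The drawn product `CC[C@@H:5]1[N:2]=[N:9][C@H:8](C(=O)OC)[S:7]1` has a ring of five atoms. In it S7 is bonded to both C5 and C8, N2 is bonded to C5, and N9 is bonded to C8.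

A claim about bonds needs a yardstick: bond orders are Wiberg bond orders in the IAO basis and charges are IAO charges. Two bonds form, C8-S7 and N2-C5. C8-N9 drops to a single bond. S7-C5 drops to a single bond. A drawing carries bonds and charges, and energies have to come from the calculation. The level is B3LYP-D3(BJ)/def2-SVP in the gas phase and the energies are given in electronic energy, unless something else is named; a barrier is counted from the complex of the two partners.

How long are C8-S7 and N2-C5 at a point on the climb? 26% into the stretch of the path in which the bonds change, the electronic energy at B3LYP-D3(BJ)/def2-SVP in the gas phase stands at 7.8 kcal/mol above the complex of the two partners; C8-S7 is 2.65 Å long (bond order 0.14), N2-C5 is 2.41 Å long (0.15).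

Where, then, does the transition state lie? The transition state lies at 48% of the stretch of the path in which the bonds change. How far have the bond changes come there, and is that the same measure? Judged by how far the bond changes have come at the transition state, 36% on average (under 40% early, over 60% late), the transition state is early; the per cent of the stretch says where it lies on the way, which is another measure.

How high is that saddle point? The calculation gives a barrier of 11.0 kcal/mol in electronic energy above the complex of the two partners at B3LYP-D3(BJ)/def2-SVP in the gas phase. Beside it stands a barrier of 13.3 kcal/mol in electronic energy above the complex of the two partners at ωB97M-V/def2-TZVP//B3LYP-D3(BJ)/def2-SVP in the gas phase.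

Do C8-S7 and N2-C5 change together or one after the other? Along the path C8-S7 and N2-C5 change together. The path runs in one stage. Check that at the saddle point: is either of N2-C5 and C8-S7 in front there? N2-C5 and C8-S7 are about equally far along at the transition state. And where on the stretch does each bond reach the midpoint of its change? C8-S7 is half changed at 58% of the stretch of the path in which the bonds change, and N2-C5 is half changed at 58% of that stretch.

Where do C8 and S7, N2 and C5 stand at the last point of that stretch? 100% into the stretch of the path in which the bonds change, the electronic energy at B3LYP-D3(BJ)/def2-SVP in the gas phase stands at 13.9 kcal/mol below the complex of the two partners; C8-S7 is 1.96 Å long (bond order 0.89), N2-C5 is 1.52 Å long (0.96). At 100% of that stretch the path is not yet at its end: the energy there lies 3.3 kcal/mol above the minimum at the product end of the path. The step as a whole has a reaction energy in electronic energy between the minima at the two ends of the path at B3LYP-D3(BJ)/def2-SVP in the gas phase that comes to -17.2 kcal/mol.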